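The forecaster in this case could see the two reacting molecules, the product, the bonds that change, the level of theory, the medium and the questions asked. It could see no energy, no distance and no bond order from the calculation, and its reasoning has to be read with that limit in mind. The step is drawn as `c1ccc([N-:3][N+:6]#[CH:7])cc1.NC(=O)[CH:5]=[CH2:9]>>NC(=O)[C@H:5]1[N:3](c2ccccc2)[N:6]=[CH:7][CH2:9]1`. As drawn, from left to right, this step is a 1,3-dipolar cycloaddition of a nitrile imine to an alkene. Partner A is `[CH:7]#[N+:6][N-:3]c1ccccc1`, which bears N3, N6 and C7, and partner B is `[CH2:9]=[CH:5]C(N)=O`, which bears C5 and C9.

The drawn structures already settle a good deal. In partner A, N3 carries the phenyl ring and is bonded to N6, and N6 is bonded to C7, a terminal carbon with one hydrogen. As drawn, N3 bears a formal negative charge and N6 a formal positive one, while both are neutral in the product. In partner B, C5 carries the amide group and is double-bonded to C9, the methylene end. The bonds C7-C9 and N3-C5 form, and a five-membered ring closes. C9-C5 drops to a single bond, and the ring keeps a double bond between N6 and C7.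

The forecaster reasoned that the amide group on C5 would draw electron density out of the alkene. It expected C9 to be the most electrophilic site of partner B. The forecaster judged C7 to be the most nucleophilic end of partner A. The main orbital interaction should therefore join C7 to C9. The forecaster expected a tight C7-C9 contact at the transition state, and it expected N3-C5 to stay noticeably longer. The forecaster reasoned that a nitrile imine should be a highly reactive dipole and that the barrier should be low. Both forming bonds should still be long at the transition state, and a low barrier for a strongly exothermic ring closure should place that point early on the path.

The energies come next. Unless something else is named, barriers are counted from the separated molecules and given in enthalpy, in the gas phase, at ωB97M-V/def2-TZVP//B3LYP-D3(BJ)/def2-SVP. The step as a whole comes with a reaction energy that comes to -66.4 kcal/mol between the separate, relaxed molecules of the two sides, in enthalpy at ωB97M-V/def2-TZVP//B3LYP-D3(BJ)/def2-SVP in the gas phase. The climb to the transition state comes out as a barrier of 7.0 kcal/mol above the complex of the two partners, in enthalpy at ωB97M-V/def2-TZVP//B3LYP-D3(BJ)/def2-SVP in the gas phase. The same saddle point carries a barrier of 1.6 kcal/mol above the separated molecules, in enthalpy at ωB97M-V/def2-TZVP//B3LYP-D3(BJ)/def2-SVP in the gas phase. The blind forecast of 9.5 kcal/mol for the barrier in enthalpy above the separated molecules at ωB97M-V/def2-TZVP//B3LYP-D3(BJ)/def2-SVP in the gas phase lies 7.9 kcal/mol over the calculated value.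

The geometry of that saddle point can now be taken one contact at a time. The optimised structure has C7-C9 at 2.25 Å at the transition state. The forecast of 2.15 Å for C7-C9 is 0.10 Å shorter than the calculated value and counts as a hit. The nitrogen-carbon contact appears in the same structure as N3-C5 at 2.69 Å. The forecast of 2.45 Å for N3-C5 is 0.24 Å shorter than the calculated value. The finished ring has C7-C9 at 1.51 Å at the product end of the path and N3-C5 at 1.47 Å.

Distances alone leave open how the electrons are shared out at this point, and for that the text turns to bond orders and charges. By bond order is meant the Wiberg bond order in the IAO basis, by charge the IAO charge, at B3LYP-D3(BJ)/def2-SVP. Inside the partners, the calculation has a C7-N6 bond order of 2.14 at the transition state, a C9-C5 bond order of 1.66 and an N6-N3 bond order of 1.44. Between the partners, partner A has given up 0.07 e of charge at the transition state, and partner B has taken up 0.07 e of charge at the transition state. At the atoms of the carbon-carbon contact, C7 carries -0.18 e on C7 at the reactant end of the path and -0.11 e on C7 at the transition state. Its partner C9 carries -0.23 e on C9 at the reactant end of the path and -0.25 e on C9 at the transition state.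

The forming bonds themselves remain to be read. The computed structure has a C7-C9 bond order of 0.28 and an N3-C5 bond order of 0.13. Along the path N3-C5 lags behind C7-C9. As for the course of the change, along the path the bonds change in one stage. In terms of progress, C7-C9 has covered 26% of the way to its product bond order at the transition state, and N3-C5 has covered 13% of the way to its product bond order. On average the two forming bonds stand at 19% of their change in bond order, which goes with a synchronicity of 0.66 at the transition state. The blind forecast that the transition state would be early holds: this is an early transition state.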